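Two bonds have to be made in `C=C/C=C/[c:1]1o[cH:4][cH:8][cH:9]1.O=C1C=CC(=O)[CH:6]=[C:7]1Br>>C=C/C=C/[C@:1]12O[C@H:4]([CH:8]=[CH:9]1)[C@@H:6]1C(=O)C=CC(=O)[C@:7]21Br`: C1-C7 and C4-C6, and the drawing breaks none. The step drawn here, read from left to right, is a Diels-Alder reaction.

Now read the left side with me. C1 sits in the five-membered ring with the oxygen and carries the four-carbon chain with its two double bonds, and C4 is the other carbon bonded to that oxygen. In the second molecule, C7 carries the bromine and its double-bond partner C6 carries a hydrogen. What else changes in the drawing? C9-C8 rises to a double bond, and C1-C9, C8-C4 and C7-C6 each drop to a single bond. The oxygen stays bonded to both C1 and C4, so it ends as a bridge in the product.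

The saddle point and the minima on both sides were optimised at B3LYP-D3(BJ)/def2-SVP. At that saddle point the reacting atoms form a ring of six atoms, and the shape is endo. Every other level below is a single point on those geometries.

So what is open? How high is the barrier, what is the reaction energy, and how far do both numbers differ from level to level? Energies are given in electronic energy at B3LYP-D3(BJ)/def2-SVP in the gas phase and a barrier is counted from the separated molecules, unless something else is named. Start with the level of the geometry, where the calculation gives a barrier that comes to 11.6 kcal/mol above the separated molecules, in electronic energy at B3LYP-D3(BJ)/def2-SVP in the gas phase. For the step as a whole, you get a -0.7 kcal/mol reaction energy between the separate, relaxed molecules of the two sides, in electronic energy at B3LYP-D3(BJ)/def2-SVP in the gas phase.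

Take B3LYP-D3(BJ)/def2-TZVP next. Here you find a barrier that comes to 15.9 kcal/mol above the separated molecules, in electronic energy at B3LYP-D3(BJ)/def2-TZVP//B3LYP-D3(BJ)/def2-SVP in the gas phase. What is the shift? In electronic energy in the gas phase, the change from B3LYP-D3(BJ)/def2-SVP to B3LYP-D3(BJ)/def2-TZVP//B3LYP-D3(BJ)/def2-SVP raises the barrier, counted from the separated molecules, by 4.3 kcal/mol. The step as a whole carries a 4.6 kcal/mol reaction energy between the separate, relaxed molecules of the two sides, in electronic energy at B3LYP-D3(BJ)/def2-TZVP//B3LYP-D3(BJ)/def2-SVP in the gas phase.

Now turn to PBE0-D3(BJ)/def2-SVP. The computed saddle point stands at a barrier that comes to 6.6 kcal/mol above the separated molecules, in electronic energy at PBE0-D3(BJ)/def2-SVP//B3LYP-D3(BJ)/def2-SVP in the gas phase. And the shift this time? In electronic energy in the gas phase, the change from B3LYP-D3(BJ)/def2-SVP to PBE0-D3(BJ)/def2-SVP//B3LYP-D3(BJ)/def2-SVP lowers the barrier, counted from the separated molecules, by 5.0 kcal/mol. Across the whole step, the calculation has a -9.3 kcal/mol reaction energy between the separate, relaxed molecules of the two sides, in electronic energy at PBE0-D3(BJ)/def2-SVP//B3LYP-D3(BJ)/def2-SVP in the gas phase.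

One level remains, PBE0-D3(BJ)/def2-TZVP. On the same geometries you read a barrier that comes to 10.4 kcal/mol above the separated molecules, in electronic energy at PBE0-D3(BJ)/def2-TZVP//B3LYP-D3(BJ)/def2-SVP in the gas phase. Where does that leave the shift? In electronic energy in the gas phase, the change from B3LYP-D3(BJ)/def2-SVP to PBE0-D3(BJ)/def2-TZVP//B3LYP-D3(BJ)/def2-SVP lowers the barrier, counted from the separated molecules, by 1.2 kcal/mol. Finally, the step as a whole comes with a -4.7 kcal/mol reaction energy between the separate, relaxed molecules of the two sides, in electronic energy at PBE0-D3(BJ)/def2-TZVP//B3LYP-D3(BJ)/def2-SVP in the gas phase.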